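Let us begin with what the forecaster could see: the structures, the bonds that change, the level, the medium and the question, and it had no number from the calculation. So we draw the step on the board and look at it for a while: `C[C@@]1(C=O)C[C@H:2]2[CH:3]=[N:6][C@@H:1]1[N:5]=[N:9]2>>C[C@@]1(C=O)C[CH:2]=[CH:3][N:6]=[CH:1]1.[N:9]#[N:5]`.

The step drawn here, read from left to right, is a retro-Diels-Alder loss of dinitrogen from the bicyclic adduct of an azine and an alkene.

We read the reactant slowly. C1 and C2 are the bridgeheads, and three two-atom bridges join them. One bridge is the pair N5 and N9, a second is C3 and N6, and the third is a methylene and a quaternary carbon that carries a methyl group and an aldehyde group. Two bonds break, C2-N9 and N5-C1, and N5 and N9 leave as dinitrogen. In the remaining ring, C2-C3 rises to a double bond, C1-N6 rises to a double bond, and N6-C3 drops to a single bond, while in the departing pair N9-N5 rises to a triple bond.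

Now the forecaster's thinking. It reasoned that the pull of the new nitrogen molecule would make the step strongly exothermic. The forecaster concluded that the transition state would therefore be early. C1 sits between N6 and N5, and the forecaster argued that the lone pair on N6 would help to loosen N5-C1. C2 should have no such help, and C2-N9 should stay the shorter of the two breaking bonds at the transition state. The forecaster reasoned that deforming the frame and weakening two bonds at once would cost energy, and that the exothermicity would keep the cost below that of ordinary bond homolysis.

Let us go to the saddle point, where the calculation finds a single imaginary frequency of 509i cm-1. As for what moves, C2-N9 makes up 56% of the stretching of the two breaking bonds in the imaginary mode, and N5-C1 makes up 44% of the stretching of the two breaking bonds in the imaginary mode.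

We take the two bonds one at a time. At C2 the optimised geometries have C2-N9 at 1.51 Å at the reactant end of the path, then C2-N9 at 1.85 Å at the transition state. The forecast of 2.02 Å for C2-N9 came out 0.17 Å too long.

We cross the board to C1, where the optimised geometries have N5-C1 at 1.51 Å at the reactant end of the path, then N5-C1 at 1.79 Å at the transition state. The forecast of 2.25 Å for N5-C1 came out 0.46 Å too long. Side by side at the saddle point, C2-N9 at the transition state, 1.85 Å, is longer than N5-C1, 1.79 Å. The forecast that C2-N9 would stay the shorter of the two does not hold.

How far have the bonds come? We fix our terms: by bond order is meant the Wiberg bond order in the IAO basis, by charge the IAO charge, at B3LYP-D3(BJ)/def2-SVP. For the pair that breaks, the bond order of C2-N9 at the transition state, 0.56, and that of N5-C1, 0.59, are about the same. In the rest of the frame we find a C2-C3 bond order of 1.25 at the transition state, a C1-N6 bond order of 1.28 and an N6-C3 bond order of 1.57, and the departing pair has an N9-N5 bond order of 2.34. C2-N9 stands at 40% of its change in bond order, and N5-C1 stands at 37% of its change in bond order. The two breaking bonds have made 39% of their change in bond order on average. The blind forecast that the transition state would be early holds: this is an early transition state.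

And the timing of the two? At the transition state, C2-N9 and N5-C1 are about equally far along, with a synchronicity of 0.96 at the transition state. Along the path the bonds change in one stage, and along the path C2-N9 and N5-C1 change together.

That leaves the energy, so we agree on the convention: unless something else is named, an energy here is an electronic energy at ωB97M-V/def2-TZVP on geometries from B3LYP-D3(BJ)/def2-SVP in the gas phase, and a barrier is counted from the minimum at the reactant end of the path. Across the whole step we write down a reaction energy of -34.9 kcal/mol in electronic energy between the minima at the two ends of the path at ωB97M-V/def2-TZVP//B3LYP-D3(BJ)/def2-SVP in the gas phase. For the climb to the saddle point the calculation gives a barrier in electronic energy above the minimum at the reactant end of the path at ωB97M-V/def2-TZVP//B3LYP-D3(BJ)/def2-SVP in the gas phase that comes to 11.0 kcal/mol. The blind forecast of 27.0 kcal/mol for the barrier in electronic energy above the minimum at the reactant end of the path at ωB97M-V/def2-TZVP//B3LYP-D3(BJ)/def2-SVP in the gas phase came out 16.0 kcal/mol too high.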